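What happens to the bonds in this step, and how high is its barrier?

Start with the two bonds that are made and broken, which you can read straight from the drawing: `CC[C:8]([CH2:7][O:3][CH:5]=[CH2:1])=[CH2:6]>>CC[C:8](=[CH2:7])[CH2:6][CH2:1][CH:5]=[O:3]`. C1-C6 forms and O3-C7 breaks. A new carbon-carbon bond appears, and a carbon-oxygen bond is lost.

Now go through the left side atom by atom. O3 is an ether oxygen with two carbon neighbours. On one side it carries C5, which is double-bonded to the terminal methylene C1, so that end of the molecule is a vinyl group on oxygen. On the other side it carries the methylene C7, which is joined to C8. C8 bears an ethyl group and is double-bonded to the terminal methylene C6. Read along the chain, the atoms run C1, C5, O3, C7, C8, C6: six atoms in a row with a double bond at each end. This is an allyl vinyl ether, and the step is a Claisen rearrangement.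

The two end carbons, C1 and C6, are the atoms that meet. Each of them gives up its double bond: C1-C5 drops to a single bond, and C8-C6 drops to a single bond. Where O3-C7 breaks, C5-O3 rises to a double bond, and C7-C8 rises to a double bond. On the right, O3 is the oxygen of an aldehyde with C5 as its carbon, and C7 is a terminal methylene double-bonded to C8, which still holds the ethyl group. C6 and C1 are two methylene groups linking C8 to C5. Neither drawn structure contains a ring. At the saddle point, the reacting atoms form a ring of six atoms, and its shape is a boat.

What does it cost to reach that saddle point?

No structure was relaxed in a solvent: each number there rests on single points at the gas-phase geometries and is set against the gas phase; energies are electronic, at B3LYP-D3(BJ)/def2-SVP, the barrier counted from the minimum at the reactant end of the path; 0.5 kcal/mol or less counts as about the same. The calculation finds a barrier of 32.2 kcal/mol in the gas phase. Acetonitrile lowers the barrier by 1.5 kcal/mol in the conductor-like model and lowers it by 1.6 kcal/mol in SMD. Toluene lowers the barrier by 0.8 kcal/mol in the conductor-like model and lowers it by 1.2 kcal/mol in SMD. Acetonitrile leaves the barrier 0.7 kcal/mol below where toluene leaves it, both in the conductor-like model. The charges are IAO charges. The labelled atoms are, as drawn, C1, C5, O3, C7, C8 and C6, and the bonds that change at them are C1-C6, which forms, O3-C7, which breaks, C5-O3 and C7-C8, which each rise to a double bond, and C1-C5 and C8-C6, which each drop to a single bond. Signs aside, the labelled atoms bear about as much charge at the transition state as at the reactant end of the path. Of every 100 steps computed alike whose labelled atoms bear about as much charge, signs aside, at the transition state, acetonitrile in the conductor-like model lowers the barrier in 51, leaves it about the same in 33 and raises it in 16: this step is one of the 51 with the lower barrier; in SMD acetonitrile lowers this step's barrier.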